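`[CH2:4]=[N+:3]=[N-:7].CCN(C)[C:5]#[N:2]>>CCN(C)[C:5]1=[N:2][N:7]=[N:3][CH2:4]1`

`COC(=O)[CH:4]=[N+:3]=[N-:7].CCN(C)[C:5]#[N:2]>>CCN(C)[C:5]1=[N:2][N:7]=[N:3][C@@H:4]1C(=O)OC`

Read from left to right, both reactions drawn here are of one class: each is a 1,3-dipolar cycloaddition of a diazo compound to a cyano group.

One swap separates the two: the hydrogen member has a hydrogen on C4 where the methoxycarbonyl member has a methoxycarbonyl group, an ester joined to C4 through its carbonyl carbon. C4 is the diazo carbon, doubly bonded to N3, and N7 is the terminal nitrogen. That makes the diazo partner diazomethane in the hydrogen member and methyl diazoacetate in the methoxycarbonyl member. The other partner is the same in both: a cyanamide with an ethyl and a methyl on its amine nitrogen, and a cyano group in which C5 is triple-bonded to N2.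

Bond changes, the same for both members: C4-C5 forms and N7-N2 forms, and no bond is drawn as breaking. C4-N3 drops to a single bond, and C5-N2 goes from triple to double. Note the position of the swapped group: it sits directly on C4, an atom that gains a bond.

Each product is a five-membered ring of C4, C5, N2, N7 and N3, with two carbons and three nitrogens. C5 keeps the amine nitrogen. In the hydrogen member C4 ends as a ring methylene; in the methoxycarbonyl member it ends as a stereocentre bearing one hydrogen and the ester.

For either member a barrier is the height above the separated molecules; both levels are asked on one set of geometries, optimised at B3LYP-D3(BJ)/def2-SVP; every barrier below is an electronic energy in the gas phase; no lower barrier is named where the two lie within 1.0 kcal/mol.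

The hydrogen member's barrier stands at 22.7 kcal/mol and the methoxycarbonyl member's at 27.4 kcal/mol at M06-2X/def2-TZVP, a gap of 4.7 kcal/mol with the hydrogen member as the lower.

At ωB97M-V/def2-TZVP the barrier is 21.1 kcal/mol for the hydrogen member and 24.6 kcal/mol for the methoxycarbonyl member: the hydrogen member has the lower one, by 3.5 kcal/mol.

Between M06-2X/def2-TZVP and ωB97M-V/def2-TZVP the two barriers move by -1.6 kcal/mol (the hydrogen member) and -2.8 kcal/mol (the methoxycarbonyl member); taken as the methoxycarbonyl member's barrier less the hydrogen member's, the gap is +4.7 kcal/mol at M06-2X/def2-TZVP and +3.5 kcal/mol at ωB97M-V/def2-TZVP, a move of 1.2 kcal/mol.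

For the 47 pairs counted in this class, which 39 reactions make up, a single barrier moves by a median of 1.3 kcal/mol, the gap of a pair by a median of 0.4 kcal/mol, signs left aside; eight of ten gaps keep within 1.2 kcal/mol; 37 of the pairs have a gap that is called at M06-2X/def2-TZVP: at ωB97M-V/def2-TZVP the order is kept in 35 of these, turned round in none and too close to call in 2; this pair is one of those counted.

For a further pair of this class, the gap at ωB97M-V/def2-TZVP is usually found within 1.2 kcal/mol of the gap at M06-2X/def2-TZVP; against a gap's 0.4 kcal/mol, a barrier's own median move is 1.3 kcal/mol: twice as much or more; what is counted is how the change of level carries through a pair, not the error of either level.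

Here the gap moves by 1.2 kcal/mol and so lies within the 1.2 kcal/mol that eight of ten keep; the order of the two holds, with the hydrogen member the lower at M06-2X/def2-TZVP as at ωB97M-V/def2-TZVP.

How often such an estimate holds was counted on some computed cases of the class; for further cases it may hold less often.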